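On seeing `N[CH:7]=[O:3].O[C:9]#[CH:6]>>N[CH:7]1[O:3][C:9](O)=[CH:6]1`, the forecaster thought of a four-centre ring closure in which the carbon-oxygen double bond adds across the carbon-carbon triple bond. As drawn, C7-C6 forms and O3-C9 forms, and the product `N[CH:7]1[CH:6]=[C:9](O)[O:3]1` holds a ring of four atoms. For the names, partner A is `N[CH:7]=[O:3]`, which bears O3 and C7, and partner B is `[CH:6]#[C:9]O`, which bears C6 and C9.

Which ends should meet most readily? The forecaster reasoned that the hydroxyl group on C9 pushes electron density toward C6. It reasoned that C6 would be the attacking carbon of the alkyne and that C9 would be the receiving one. In the forecaster's view the amino group feeds into the carbonyl group, and C7 would remain the place of attack with O3 as the attacking atom of that molecule.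

How evenly would the two new bonds be made? The forecaster expected C6 to attack C7 and expected O3 to close onto C9 afterwards, all within one uneven passage. It therefore guessed a partly made C7-C6 contact and guessed a clearly longer O3-C9 contact at the saddle point.

Where on the way would the saddle point lie? The forecaster judged that one bond would be partway made while the other would still be long. The forecaster concluded that the transition state should be central.

How high would the climb be? The forecaster argued that the amino group's donation should slow the attack on C7. It thought that the matched polarisation of the two molecules should keep the climb below that of an unpolarised four-centre closure.

Now the optimised saddle point, where the reacting atoms form a ring of four atoms. It carries a single imaginary frequency of 328i cm-1. The carbon-carbon contact comes out as a C7-C6 distance of 2.50 Å at the transition state. The forecast of 2.05 Å for C7-C6 was 0.45 Å too short.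

What of the other contact? The same structure has an O3-C9 distance of 1.54 Å. On this length, the forecast of 2.45 Å for O3-C9 was 0.91 Å too long.

How much bonding do these distances carry? A word on the measures: charges are IAO charges and bond orders are Wiberg bond orders in the IAO basis, at B3LYP-D3(BJ)/def2-SVP. By these measures, the bond order of C7-C6 at the transition state, 0.19, is smaller than that of O3-C9, 0.69. In terms of progress, C7-C6 has made 19% of its change in bond order at the transition state, and O3-C9 has made 64% of its change in bond order. Over both bonds, the two forming bonds have made 41% of their change in bond order on average. As to the position of the saddle point, the blind forecast that the transition state would be central holds: this is a central transition state.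

Which way does charge move between the molecules? In the calculation, partner A has given up 0.36 e of charge at the transition state.

What does it cost to reach this geometry? For the energies, the level is ωB97M-V/def2-TZVP//B3LYP-D3(BJ)/def2-SVP in the gas phase and the energies are given in electronic energy, unless something else is named; a barrier is counted from the complex of the two partners. Split into its parts, the 6.5 kcal/mol of electronic energy to distort partner A, the 51.1 kcal/mol of electronic energy to distort partner B and the electronic interaction energy of -20.9 kcal/mol between them add up to the barrier of 36.7 kcal/mol in electronic energy above the separated molecules at B3LYP-D3(BJ)/def2-SVP in the gas phase.

What remains is the climb itself, counted from the complex. The computed path has a reaction energy in electronic energy between the minima at the two ends of the path at ωB97M-V/def2-TZVP//B3LYP-D3(BJ)/def2-SVP in the gas phase that comes to -9.0 kcal/mol. Before that end is reached stands a barrier of 50.7 kcal/mol in electronic energy above the complex of the two partners at ωB97M-V/def2-TZVP//B3LYP-D3(BJ)/def2-SVP in the gas phase. The blind forecast of 33.0 kcal/mol for the barrier in electronic energy above the complex of the two partners at ωB97M-V/def2-TZVP//B3LYP-D3(BJ)/def2-SVP in the gas phase was 17.7 kcal/mol too low.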